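The first thought on seeing `c1ccc([C:3]#[N+:4][S-:9])cc1.Fc1c(F)c(F)c([CH:8]=[CH2:7])c(F)c1F>>Fc1c(F)c(F)c([C@H:8]2[S:9][N:4]=[C:3](c3ccccc3)[CH2:7]2)c(F)c1F` would be of a ring closing across a vinyl double bond, with the two ends of a three-atom chain reaching for the two alkene carbons. The step drawn here, read from left to right, is a 1,3-dipolar cycloaddition of a nitrile sulfide to an alkene. Partner A is `[S-:9][N+:4]#[C:3]c1ccccc1`, which bears C3, N4 and S9, and partner B is `[CH2:7]=[CH:8]c1c(F)c(F)c(F)c(F)c1F`, which bears C7 and C8. In partner A the chain runs from C3, which carries the phenyl ring, through N4 to the terminal sulfur S9. In partner B the vinyl group hangs on a pentafluorophenyl ring: C8 bears that ring and C7 is the methylene end. The product drawn on the right holds a five-membered ring. Reading the labels, C3 is joined to C7 and S9 to C8 in the product, so two bonds form, C3-N4 drops from a triple to a double bond, and C7-C8 drops to a single bond. The phenyl ring stays on C3 and the pentafluorophenyl ring stays on C8.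

The forecaster reasoned that the pentafluorophenyl ring would withdraw density from the alkene and leave it strongly electron-poor. It expected the filled frontier orbital of partner A to be largest on the soft sulfur, and it expected the carbon end to be the more electrophilic one. The forecaster thought that C7 would carry the largest coefficient in the empty orbital of partner B, and that C8 would be able to stabilise partial positive or radical character. The forecaster judged that partner A would be a quite reactive partner for such an alkene, and that the fluorinated ring would ease the barrier further. For the transition state the forecaster pictured two forming bonds of unequal length. The forecaster reasoned that S9-C8 would be the longer of the two, since sulfur would bring a greater covalent radius to the bond. It expected a strongly exothermic step, since two pi bonds would be traded for two sigma bonds. The forecaster concluded that the transition state should therefore resemble the reactants and lie early.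

The calculation now takes up these questions in turn, beginning with the energy. Here the level is ωB97M-V/def2-TZVP//B3LYP-D3(BJ)/def2-SVP in the gas phase, energies are told in electronic energy and a barrier is measured from the separated molecules, save where something else is named. The overall change comes to a -50.9 kcal/mol reaction energy at ωB97M-V/def2-TZVP//B3LYP-D3(BJ)/def2-SVP in the gas phase, in electronic energy, between the separate, relaxed molecules of the two sides. For the climb to the saddle point the calculation gives a 6.5 kcal/mol barrier at ωB97M-V/def2-TZVP//B3LYP-D3(BJ)/def2-SVP in the gas phase, in electronic energy, above the separated molecules. The blind forecast of 11.0 kcal/mol for the barrier in electronic energy above the separated molecules at ωB97M-V/def2-TZVP//B3LYP-D3(BJ)/def2-SVP in the gas phase proved 4.5 kcal/mol too high.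

The transition state can be split into its two partners. The electronic distortion energy of partner A at B3LYP-D3(BJ)/def2-SVP in the gas phase, 13.0 kcal/mol, is larger than that of partner B, 4.0 kcal/mol. Against that cost stands an electronic interaction energy of -15.5 kcal/mol between the two distorted partners at the transition state at B3LYP-D3(BJ)/def2-SVP in the gas phase. The orbitals of the two partners come next. Among the occupied levels the calculation has the HOMO of partner A at -5.7 eV at B3LYP-D3(BJ)/def2-SVP and the HOMO of partner B at -6.9 eV at B3LYP-D3(BJ)/def2-SVP. For the empty levels it has the LUMO of partner A at -1.9 eV at B3LYP-D3(BJ)/def2-SVP and the LUMO of partner B at -1.8 eV at B3LYP-D3(BJ)/def2-SVP. The gap from the HOMO of partner A to the LUMO of partner B at B3LYP-D3(BJ)/def2-SVP, 3.9 eV, is smaller than the gap from the HOMO of partner B to the LUMO of partner A at B3LYP-D3(BJ)/def2-SVP, 5.0 eV.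

Now the geometry of the saddle point, bond by bond. The optimised structure has a C3-C7 distance of 2.21 Å at the transition state. The forecast of 2.25 Å for C3-C7 proved 0.04 Å too long, which counts as a hit. The sulfur end of the ring shows an S9-C8 distance of 2.85 Å. The forecast of 2.65 Å for S9-C8 proved 0.20 Å too short. In the finished ring the calculation has a C3-C7 distance of 1.52 Å at the product end of the path and an S9-C8 distance of 1.88 Å.

Distances are one measure, and electron counts are another. The bond orders are of Wiberg's kind, in the IAO basis and the charges are IAO charges, at B3LYP-D3(BJ)/def2-SVP. With these measures the transition state shows a bond order of 0.30 for C3-C7 at the transition state and a bond order of 0.20 for S9-C8. The bonds already in place in the partners show a bond order of 2.11 for C3-N4 and a bond order of 1.60 for C7-C8. Partner A has given up 0.04 e of charge at the transition state, and partner B has taken up 0.04 e of charge at the transition state. Atom by atom, the calculation places -0.11 e on S9 at the reactant end of the path and 0.03 e on S9 at the transition state. On the methylene end it places -0.27 e on C7 at the reactant end of the path and -0.30 e on C7 at the transition state.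

The last question concerns the course of the path. Along the path the bonds change in one stage. C3-C7 has made 30% of its change in bond order at the transition state, and S9-C8 has made 22% of its change in bond order. On average the two forming bonds stand at 26% of their change in bond order. The blind forecast that the transition state would be early holds: the transition state is early.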